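`CCO/[C:1]([C:6](C)=[O:7])=[C:3](\C)[CH3:4]`

An ethoxy group sits on C1 of the enone `CCO[C:1]([C:6](C)=[O:7])=[C:3](C)[CH3:4]`, and the acetyl group on the same carbon holds the carbonyl carbon C6 and the oxygen O7. C4 is one of the two methyl carbons on C3, and H4 is one of its three hydrogens. As drawn, the step is `CCO/[C:1]([C:6](C)=[O:7])=[C:3](\C)[CH3:4]>>CCO/[C:1](=[C:6](\C)[OH:7])[C:3](C)=[CH2:4]`. The step drawn here, read from left to right, is a [1,5] sigmatropic shift of hydrogen from a methyl group, cis to the carbonyl group, to the oxygen of an enone or enal, giving a dienol. The product side is the dienol `[CH2:4]=[C:3](C)/[C:1](OCC)=[C:6](/C)[OH:7]`, one neutral molecule with the same atoms as the reactant. On the two sides, H4 stands at opposite ends of the five-atom chain C4, C3, C1, C6, O7. The new bond is H4-O7, and O7 is now the oxygen of a hydroxyl group on C6. The bond lost is H4-C4, and C4 is left as a methylene end with two hydrogens. Along the chain, C6-O7 drops to a single bond, C1-C6 rises to a double bond, C3-C1 drops to a single bond, and C4-C3 rises to a double bond. Across C1-C6, the hydroxyl group on C6 stands cis to C3 and trans to the ethoxy group. Energies, geometries and harmonic frequencies alike come from B3LYP-D3(BJ)/def2-SVP, gas phase; the two reaction energies told here are taken between the reactant and the product, each at its lowest located minimum, as the product side's energy less the reactant side's; in this class one molecule becomes another; free energies are for ideal gases at 298.15 K, each species at 1 atm. This step's reaction energy is 14.0 kcal/mol in electronic energy and 15.3 kcal/mol in free energy: a correction of +1.3 kcal/mol. The entropy term alone comes to +0.8 kcal/mol: as many molecules leave as entered, and what changes is mostly vibration; beside the entropy term stands +0.5 kcal/mol of zero-point energy and thermal enthalpy. Leaving the class aside and counting all 14,077 computed steps in which one molecule becomes another, none larger than 26 non-hydrogen atoms, the corrections have their median at 0.0 kcal/mol; -1.7 kcal/mol to +2.8 kcal/mol holds four in five; for a step whose class is not counted, that gives: the electronic reaction energy as it stands, margin 2.8 kcal/mol. In this one class 153 steps are counted: median correction +1.3 kcal/mol, four fifths of them between +0.9 kcal/mol and +1.9 kcal/mol; the step told here stands inside that range. With the class known, add 1.3 kcal/mol to a further step's electronic reaction energy to get the one in free energy, with a margin of 0.6 kcal/mol, as far as that range reaches from the median; the margins told here describe the correction's spread, not the reaction energy's accuracy. Worked on this step, the rule by the count of molecules keeps 14.0 kcal/mol; computed: 15.3 kcal/mol; 1.3 kcal/mol apart, inside the count's margin of 2.8 kcal/mol. The class's rule on this step: 14.0 kcal/mol plus 1.3 kcal/mol gives 15.3 kcal/mol, which is the computed value to the tenth; on this step the class's rule is the closer of the two.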